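On the reacting atoms of `N#Cc1ccc([C:3](=[O:5])[SiH3:7])cc1>>N#Cc1ccc([C:3][O:5][SiH3:7])cc1` the drawing shows a carbonyl carbon, C3, with three neighbours: the oxygen O5, joined to it by a double bond; the silicon Si7; and a benzene ring. Si7 carries three hydrogens and has no carbon group apart from C3. O5 has C3 as its one neighbour. The benzene ring is joined to C3 through one ring carbon, and a cyano group stands para to that position, directly across the ring. The starting material is a neutral molecule, built like a ketone with a silicon group in the place of one of the two carbon groups. One molecule stands on each side of the arrow, and neither carries a formal charge. In the step, silicon moves from carbon to the neighbouring oxygen: the new bond Si7-O5 forms, Si7-C3 breaks, and C3-O5 drops to a single bond. The product is a carbene. Its C3 now bears two groups, the ring and O5, with no hydrogen on it, and its O5 now bears the silicon group.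

We have computed 48 reactions of this reaction's class ourselves and counted them into a card (the numbers of one class's reactions, counted together); as drawn, each of them is a 1,2-shift of silicon from carbon to oxygen in an acylsilane; without exception they start from an acylsilane with three hydrogens or three methyl groups on silicon, or an acetylsilane with two hydrogens and a carbon group on silicon. Energies are electronic energies at ωB97M-V/def2-TZVP//B3LYP-D3(BJ)/def2-SVP in the gas phase; a barrier counts from the minimum at the reactant end of the path. From 27.7 kcal/mol to 30.5 kcal/mol run the middle eight tenths of the card's barriers; the median of all is 29.3 kcal/mol. The card's test on itself: each member is left out in turn and given the median of the others; the mean absolute error is 0.9 kcal/mol, and 85% of the estimates lie within two kcal/mol. The card's estimate for this reaction, made without it, comes to 29.3 kcal/mol. Computed, this reaction's barrier comes to 29.2 kcal/mol. The range of eight in ten of the card's barriers has this one inside it. The estimate is 0.1 kcal/mol too high; this miss is smaller than the card's mean error, 0.9 kcal/mol. At the saddle point, Si7-O5 measures 1.81 Å to 1.89 Å in eight of ten of the card's reactions, 1.84 Å by the card's estimate and 1.83 Å in the calculation; Si7-C3 measures 2.04 Å to 2.09 Å in eight of ten of the card's reactions, 2.06 Å by the card's estimate and 2.05 Å in the calculation.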